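The forecaster had the drawn structures of reactant and product, the bonds that change, the level of theory and the medium; it had no number of the calculation. Nothing in these drawings gives the height of a barrier or a distance at a transition state. The reactant is `C/[N:1]=[C:7](\C)[O:2][C:3](=O)C1CC1` and the product is `C[C:7](=[O:2])[N:1](C)[C:3](=O)C1CC1`. In the reactant, N1 carries a methyl group and is double-bonded to C7. C7 carries a second methyl group and is singly bonded to O2. O2 is bonded to the acyl carbon C3, which bears a carbonyl oxygen and a cyclopropyl ring. The atoms N1, C7, O2 and C3 therefore form one connected chain. In the product, N1 is bonded to its methyl group, to C7 and to C3, and O2 is a carbonyl oxygen on C7. The acyl group has thus moved from O2 to N1. N1-C3 forms and O2-C3 breaks, while C7-O2 rises to a double bond and C7-N1 drops to a single bond.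

The forecaster reasoned that N1 would attack C3 while O2 left. It expected a tight cyclic geometry for this attack, since N1 and C3 would stay tied together through C7 and O2. Every corner of that geometry should carry distorted angles. The forecaster mistakenly thought that conjugation with the double bond to C7 would make the lone pair on N1 a somewhat weaker nucleophile; in fact that lone pair lies in the imine plane, orthogonal to the π bond, and is not conjugated with it. The departure of O2 should receive some help as it turned into the carbonyl oxygen of the new amide unit. The forecaster expected a transition state roughly midway, because the forming bond and the breaking bond would have to change through the same geometry. The new nitrogen-carbon bond should be only partly formed at that point. The old carbon-oxygen bond should be clearly stretched but still present. The forecaster judged that the distorted geometry and the breaking of a carbon-oxygen bond would fix the barrier, and it also guessed a value for each of the two lengths.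

The calculation takes up the same questions. The level is PBE0-D3(BJ)/def2-TZVP//B3LYP-D3(BJ)/def2-SVP in the gas phase and the energies are given in electronic energy, unless something else is named; a barrier is counted from the reactant at its lowest located minimum. The climb to the transition state comes out as a barrier of 18.5 kcal/mol in electronic energy above the reactant at its lowest located minimum at PBE0-D3(BJ)/def2-TZVP//B3LYP-D3(BJ)/def2-SVP in the gas phase. The blind forecast of 29.0 kcal/mol for the barrier in electronic energy above the reactant at its lowest located minimum at PBE0-D3(BJ)/def2-TZVP//B3LYP-D3(BJ)/def2-SVP in the gas phase came out 10.5 kcal/mol too high. For the whole step, the calculation arrives at a reaction energy of -16.9 kcal/mol in electronic energy between the separate, relaxed molecules of the two sides at PBE0-D3(BJ)/def2-TZVP//B3LYP-D3(BJ)/def2-SVP in the gas phase.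

Next come the two bonds at the reacting carbon. The bond to be broken starts with O2-C3 measuring 1.39 Å at the reactant end of the path. The optimised saddle point has O2-C3 measuring 1.73 Å at the transition state. The forecast of 1.75 Å for O2-C3 came out 0.02 Å too long, which counts as a hit. The new bond appears in the same structure with N1-C3 measuring 1.88 Å. The forecast of 1.95 Å for N1-C3 came out 0.07 Å too long, which counts as a hit. The path ends with N1-C3 measuring 1.43 Å at the product end of the path.

Charges and bond orders describe the same structure in another way, and by bond order is meant the Wiberg bond order in the IAO basis, by charge the IAO charge, at B3LYP-D3(BJ)/def2-SVP. The attacking nitrogen has N1 with a charge of -0.32 e at the reactant end of the path and N1 with a charge of -0.27 e at the transition state. The departing oxygen has O2 with a charge of -0.34 e at the reactant end of the path and O2 with a charge of -0.43 e at the transition state. The acyl carbon has C3 with a charge of 0.53 e at the reactant end of the path and C3 with a charge of 0.50 e at the transition state.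

The saddle point has N1-C3 with a bond order of 0.44 and O2-C3 with a bond order of 0.50. Within the chain, the calculation also places C7-O2 with a bond order of 1.28 and C7-N1 with a bond order of 1.56. N1-C3 stands at 40% of its change in bond order, and O2-C3 stands at 48% of its change in bond order. On average the two forming and breaking bonds stand at 44% of their change in bond order. The blind forecast that the transition state would be central holds: the transition state is central.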